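On the ketene `O=[C:7]=[CH:9]F`, a fluorine and a hydrogen sit on the terminal carbon C9, next to the central carbon C7; on the aldehyde `C1CC1[CH:1]=[O:3]`, a cyclopropyl group and a hydrogen sit on the carbonyl carbon C1, which is double-bonded to O3. The two molecules combine to the single molecule `O=[C:7]1[C@H:9](F)[C@H:1](C2CC2)[O:3]1`. As drawn, from left to right, this step is a [2+2] cycloaddition of a ketene with a carbonyl compound to a beta-lactone. Two bonds are new on the product side. C9-C1 forms between the terminal ketene carbon and the carbonyl carbon of the aldehyde, and C7-O3 forms between the central ketene carbon and the aldehyde oxygen. C9-C7, double in the ketene, drops to a single bond, and C1-O3, double in the aldehyde, drops to a single bond. The product holds a four-membered ring. C7 is the ester carbon of the product, and O3 is its ring oxygen. C9 and C1 are each drawn as stereocentres with a defined configuration, and neither is a stereocentre in the reactants; the fluorine on C9 and the cyclopropyl group on C1 stand on neighbouring ring atoms. The level is B3LYP-D3(BJ)/def2-SVP in the gas phase, for geometries and harmonic frequencies too; both reaction energies are taken between the separate, relaxed molecules of the two sides, the reactant side's energy being taken off the product side's; throughout this class two molecules become one; free energies are for ideal gases at 298.15 K, each species at 1 atm. This step's reaction energy is -41.6 kcal/mol in electronic energy and -23.8 kcal/mol in free energy: a correction of +17.8 kcal/mol. The entropy term alone comes to +14.3 kcal/mol: the product is one molecule where two moved and turned freely, and that motion is now vibration; beside the entropy term stands +3.5 kcal/mol of zero-point energy and thermal enthalpy. Leaving the class aside and counting all 22,021 computed steps in which two molecules become one, none larger than 28 non-hydrogen atoms, the median of the corrections is +18.1 kcal/mol and four in five fall between +16.1 kcal/mol and +19.7 kcal/mol; a step of an unknown class can go by this: add 18.1 kcal/mol to its electronic reaction energy, give or take 2.0 kcal/mol. The margin is too narrow for some kinds of joining, though, whose correction is only about 15 kcal/mol. Counting this class alone, 383 steps give a median correction of +18.2 kcal/mol, four in five between +17.1 kcal/mol and +19.0 kcal/mol; this step's own correction lies inside that range. The finer rule puts the reaction energy in free energy of a further step of the class at its electronic reaction energy plus 18.2 kcal/mol, margin 1.1 kcal/mol, as far as that range reaches from the median; what the margin covers is the correction's spread, not the error of a reaction energy. For this step the count of molecules alone leads to -23.5 kcal/mol, the calculation to -23.8 kcal/mol: a gap of 0.3 kcal/mol, inside the count's margin of 2.0 kcal/mol. The class's rule, worked likewise: -41.6 kcal/mol plus 18.2 kcal/mol gives -23.4 kcal/mol, 0.4 kcal/mol from the computed -23.8 kcal/mol, inside the class's margin of 1.1 kcal/mol; on this step the rule by the count of molecules is the closer of the two.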